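`O=C[C:5]#[C:7][CH2:6][OH:2]`

Which of O2-C5 and O2-C6 has to be made and which broken in `O=C[C:5]#[C:7][CH2:6][OH:2]>>O=C[C:5](=[C:7]=[CH2:6])[OH:2]`? Sorted by what happens to the bonds, this step stands with steps that start from one molecule, from two public data sets, recomputed alike, in which likewise a carbon-oxygen bond forms, a carbon-oxygen bond breaks, a carbon-carbon single bond becomes a double bond and a carbon-carbon triple bond becomes a double bond. Membership goes by the changing bonds and by which of them share an atom, not by what else the molecule bears; the largest member has 8 non-hydrogen atoms.

What does the starting molecule hold? It is a chain of four carbons that ends in an aldehyde group. The aldehyde group hangs on C5, C5 is joined to C7 by the triple bond, and C7 is joined to C6 by a single bond. C6 is a methylene carbon that carries the hydroxyl group through O2. C7 bears nothing beyond its two carbon neighbours, and O2 bears its hydrogen.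

Which bonds change between these labelled atoms? O2-C6 breaks and O2-C5 forms, so the oxygen passes from one end of the unit C5, C7, C6 to the other. C7-C5 drops to a double bond. C6-C7 rises to a double bond.

What is new in the product? It is an allene, with C7 between two double bonds. C5 now bears the hydroxyl group beside the aldehyde group, and C6 is a terminal methylene end.

What do the reacting atoms form on the way? At the saddle point O2, C5, C7 and C6 form a ring of four atoms.

Counted from the minimum at the reactant end of the path: electronic energies, gas phase, geometries from B3LYP-D3(BJ)/def2-SVP throughout. The barrier of this step: 65.5 kcal/mol at B3LYP-D3(BJ)/def2-SVP; 65.2 kcal/mol at ωB97M-V/def2-TZVP; the move, -0.3 kcal/mol. In its class, 34 steps computed alike, the same change comes to +0.1 kcal/mol in the median and to between -0.8 kcal/mol and +3.0 kcal/mol in eight of ten: this step lies inside that span. The class's median move is small, +0.1 kcal/mol, so it is the allowance that counts; for a next step of this class computed alike, add the class's median to its barrier at B3LYP-D3(BJ)/def2-SVP and allow 2.9 kcal/mol either way for the barrier at ωB97M-V/def2-TZVP: eight of ten or more of the counted steps lay inside. If nothing is added, this step's barrier at B3LYP-D3(BJ)/def2-SVP is 0.3 kcal/mol off the one at ωB97M-V/def2-TZVP; adding the median gives 65.6 kcal/mol and leaves 0.4 kcal/mol: within the allowance; for this one step adding the median widens the miss. This step belongs to the 34 steps counted.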